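Bonds to make and break in `Brc1ccc([C:4]#[N+:2][S-:5])cc1.CC(C)(C)[C:9]#[CH:6]>>CC(C)(C)[c:9]1[s:5][n:2][c:4](-c2ccc(Br)cc2)[cH:6]1`: C4-C6 and S5-C9 are the two that form, and no bond is drawn as breaking. C4-N2 and C6-C9 are each drawn triple on the left and stand as ring bonds on the right. Reading the left side: C4 carries the bromophenyl group and is joined to N2, which has the formal plus charge, and N2 is joined to S5, which has the formal minus charge. In the alkyne, C9 carries the tert-butyl group and C6 carries the hydrogen. So the nitrile carbon C4 ends up on the hydrogen-bearing alkyne carbon, and the sulfur ends up on the carbon with the tert-butyl group. The product ring has five atoms, S5, N2, C4, C6 and C9, with the bromophenyl group on C4 and the tert-butyl group on C9.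

The step drawn here, read from left to right, is a 1,3-dipolar cycloaddition of a nitrile sulfide to an alkyne.

The saddle point and the minima on both sides were optimised at B3LYP-D3(BJ)/def2-SVP, in gas phase, and every other level below is a single point on those geometries. Open questions for later me: how high is the barrier over the two separate molecules, what does each other level do to that number, and what happens at the product end of the path? One convention for all of it. Barriers are counted from the separated molecules; unless something else is named they are given in electronic energy, in the gas phase, at B3LYP-D3(BJ)/def2-SVP.

Shifts before barriers, note to self. Start with the dispersion term on its own: at B3LYP-D3(BJ)/def2-SVP, in electronic energy, the D3(BJ) dispersion term lowers the barrier, counted from the separated molecules, by 8.4 kcal/mol. Next take that term away and change the basis set as well: going from B3LYP-D3(BJ)/def2-SVP to B3LYP/6-31G(d)//B3LYP-D3(BJ)/def2-SVP, in electronic energy in the gas phase, raises the barrier, counted from the separated molecules, by 8.2 kcal/mol. Keep that basis set and take up a different functional: going from B3LYP-D3(BJ)/def2-SVP to M06-2X/6-31G(d)//B3LYP-D3(BJ)/def2-SVP, in electronic energy in the gas phase, raises the barrier, counted from the separated molecules, by 4.3 kcal/mol. The last level changes functional and basis set again: going from B3LYP-D3(BJ)/def2-SVP to ωB97X-D/def2-TZVP//B3LYP-D3(BJ)/def2-SVP, in electronic energy in the gas phase, raises the barrier, counted from the separated molecules, by 6.9 kcal/mol.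

Now the barriers themselves, in the same order of levels, with the geometry's own level at the head. Keeping the structures of the saddle point and of the minima on both sides as B3LYP-D3(BJ)/def2-SVP gave them, the barrier in electronic energy above the separated molecules in the gas phase is 6.4 kcal/mol at B3LYP-D3(BJ)/def2-SVP, 14.6 kcal/mol at B3LYP/6-31G(d), 14.7 kcal/mol at B3LYP/def2-SVP, 10.7 kcal/mol at M06-2X/6-31G(d) and 13.3 kcal/mol at ωB97X-D/def2-TZVP.

Last question, the product end of the path: what separates the relaxed `CC(C)(C)c1cc(-c2ccc(Br)cc2)ns1` from the two separate reactants `[S-][N+]#Cc1ccc(Br)cc1` and `C#CC(C)(C)C`? Going through the levels in the same order, the calculation arrives at a reaction energy in electronic energy between the separate, relaxed molecules of the two sides at B3LYP-D3(BJ)/def2-SVP in the gas phase that comes to -81.5 kcal/mol. The next two levels give a reaction energy in electronic energy between the separate, relaxed molecules of the two sides at B3LYP/6-31G(d)//B3LYP-D3(BJ)/def2-SVP in the gas phase that comes to -72.5 kcal/mol and a reaction energy in electronic energy between the separate, relaxed molecules of the two sides at B3LYP/def2-SVP//B3LYP-D3(BJ)/def2-SVP in the gas phase that comes to -72.1 kcal/mol. Then come a reaction energy in electronic energy between the separate, relaxed molecules of the two sides at M06-2X/6-31G(d)//B3LYP-D3(BJ)/def2-SVP in the gas phase that comes to -84.0 kcal/mol and a reaction energy in electronic energy between the separate, relaxed molecules of the two sides at ωB97X-D/def2-TZVP//B3LYP-D3(BJ)/def2-SVP in the gas phase that comes to -84.9 kcal/mol.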